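What exactly changes when this ring gives up sulfur dioxide?

Start with the groups at the reacting atoms in the reactant, `CC(C)(C)[C@@H:7]1[CH:9]=[CH:3][CH2:8][S@:2](=O)[O:4]1`. C7 carries a tert-butyl group and one hydrogen, and it is bonded to the ring oxygen O4. C8 is a methylene carbon bonded to S2. S2 carries one more oxygen, doubly bonded and outside the ring, besides O4. C9 and C3, joined by a double bond, link C7 to C8, and the ring has six atoms. C7 and S2 are both drawn as stereocentres. The product side holds two separate molecules, the diene `CC(C)(C)/[CH:7]=[CH:9]/[CH:3]=[CH2:8]` and sulfur dioxide `O=[S:2]=[O:4]`.

The step drawn here, read from left to right, is a retro-hetero-Diels-Alder loss of sulfur dioxide from a sultine to a diene.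

Two bonds break: C8-S2 and C7-O4. S2 keeps both its oxygens, and O4-S2 rises to a double bond. In the chain of four carbons that remains, C8-C3 rises to a double bond, C9-C7 rises to a double bond, and C3-C9 drops to a single bond. C7 and C8 are the ends of the diene. Across C9-C7, the tert-butyl group and C3 stand trans as drawn. Neither C7 nor S2 is a stereocentre on the product side.

Electronic energies in the gas phase are used throughout; the geometries come from B3LYP-D3(BJ)/def2-SVP and stay the same at both levels; a reaction energy is the difference between the separate, relaxed molecules of the two sides.

The reaction energy of this step is 15.2 kcal/mol at B3LYP-D3(BJ)/def2-SVP, 8.3 kcal/mol at ωB97M-V/def2-TZVP: the reaction energy shifts by -6.9 kcal/mol.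

Among the 326 steps counted for this class, the median shift is -5.8 kcal/mol and eight of ten fall between -6.9 kcal/mol and -4.1 kcal/mol; among those counted, this step lies at the lower end of that span.

On a further step of the class, take 5.8 kcal/mol off the value at B3LYP-D3(BJ)/def2-SVP, and the result estimates that step's reaction energy at ωB97M-V/def2-TZVP, usually to within 1.7 kcal/mol, as far as that span reaches from the median; the margin tells how well the one level can stand in for the other in this class, not how accurate either is.

Worked on this step, 15.2 kcal/mol less 5.8 kcal/mol makes 9.4 kcal/mol; the calculation at ωB97M-V/def2-TZVP has 8.3 kcal/mol, 1.1 kcal/mol away, inside the margin.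

How often such an estimate holds was counted on some computed cases of the class; for further cases it may hold less often.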